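`[CH2:6]=[S+:3][O-:7].C/[CH:8]=[CH:2]\c1ccncc1`

In every member the methylene end of the partner `[CH2:6]=[S+:3][O-:7]` is C6, bonded to S3, and S3 carries O7. The alkene partner has a methyl group on C8 and the varied group on C2. The 4-pyridyl member can stand for the general scheme: `[CH2:6]=[S+:3][O-:7].C/[CH:8]=[CH:2]\c1ccncc1>>C[C@@H:8]1[O:7][S:3][CH2:6][C@@H:2]1c1ccncc1`. Two bonds form, C6-C2 and O7-C8, and they close a five-membered ring made up of C8, O7, S3, C6 and C2.

The group on C2 is the one point of difference, and it sits directly on an atom that takes up a new bond. Four members carry a six-membered ring there. In the 3-cyanophenyl member that ring has a cyano group at a meta position, and in the 3,5-difluorophenyl member it has a fluorine at both meta positions. The 3-pyridyl and 4-pyridyl groups instead hold a ring nitrogen, at a meta position and at the para position respectively, counted from the bond to C2. The oxazol-2-yl group is a five-membered ring, joined to C2 through the carbon between its nitrogen and its oxygen. The trifluoromethyl group has no ring at all: three fluorines stand on the single carbon attached to C2.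

From these structures the forecaster reasoned that the filled orbital of the sulfur-based dipole would interact with the empty orbital of the alkene. It reasoned that a group able to delocalize the charge building on C2 and C8 would lower the barrier. The forecaster expected that conjugation with the forming bond would do this best. The forecaster expected that the 4-pyridyl member would have the lowest barrier, with its para nitrogen pulling directly on C2. The forecaster judged that the oxazol-2-yl member would come next, given an attachment carbon flanked by nitrogen and oxygen. The forecaster thought that the 3-cyanophenyl member would come after that because it judged the cyano group the stronger acceptor. The 3,5-difluorophenyl member should come next, and the 3-pyridyl member should stand behind it as the weakest aryl acceptor. The forecaster expected that the trifluoromethyl member would have the highest barrier because its group would offer no pi system to delocalize the charge.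

For what comes next, the level is ωB97M-V/def2-TZVP//B3LYP-D3(BJ)/def2-SVP in the gas phase and the energies are given in electronic energy, unless something else is named; a barrier is counted from the separated molecules. The blind forecast that the barriers would rise in the order the 4-pyridyl member, the oxazol-2-yl member, the 3-cyanophenyl member, the 3,5-difluorophenyl member, the 3-pyridyl member and the trifluoromethyl member does not hold: in rising order of the barrier in electronic energy above the separated molecules at ωB97M-V/def2-TZVP//B3LYP-D3(BJ)/def2-SVP in the gas phase: the trifluoromethyl member, 17.8 kcal/mol; the 4-pyridyl member, 19.1 kcal/mol, and the 3,5-difluorophenyl member, 19.3 kcal/mol, and the oxazol-2-yl member, 19.3 kcal/mol, and the 3-cyanophenyl member, 19.7 kcal/mol, and the 3-pyridyl member, 19.9 kcal/mol, about the same. The computed barriers span a range of 2.1 kcal/mol between the lowest and the highest value of the barrier in electronic energy above the separated molecules at ωB97M-V/def2-TZVP//B3LYP-D3(BJ)/def2-SVP in the gas phase in the series.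

Does the reaction energy change along with the barrier? In rising order of the reaction energy in electronic energy between the separate, relaxed molecules of the two sides at ωB97M-V/def2-TZVP//B3LYP-D3(BJ)/def2-SVP in the gas phase: the 3-pyridyl member, -38.6 kcal/mol, and the trifluoromethyl member, -38.5 kcal/mol, and the 3,5-difluorophenyl member, -38.3 kcal/mol, and the 3-cyanophenyl member, -38.2 kcal/mol, and the 4-pyridyl member, -38.2 kcal/mol, about the same; the oxazol-2-yl member, -35.3 kcal/mol. Across the series the barrier in electronic energy above the separated molecules at ωB97M-V/def2-TZVP//B3LYP-D3(BJ)/def2-SVP in the gas phase shows no usable straight-line relation with the reaction energy in electronic energy between the separate, relaxed molecules of the two sides at ωB97M-V/def2-TZVP//B3LYP-D3(BJ)/def2-SVP in the gas phase.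

Next come the transition states themselves, and charges are IAO charges and bond orders are Wiberg bond orders in the IAO basis, at B3LYP-D3(BJ)/def2-SVP. The transition state is early in all six members. The two forming bonds have made 36% of their change in bond order on average at the transition state of the oxazol-2-yl member, and the two forming bonds have made 34% of their change in bond order on average at the transition state of the trifluoromethyl member. On the balance between the two new bonds, at the transition state of the 4-pyridyl member, C6-C2 and O7-C8 are about equally far along, and at the transition state of the 3-cyanophenyl member, C6-C2 and O7-C8 are about equally far along. At the transition state of the oxazol-2-yl member, O7-C8 and C6-C2 are about equally far along. How evenly the bonds change is given by a synchronicity of 0.97 at the transition state of the oxazol-2-yl member, a synchronicity of 0.94 at the transition state of the 4-pyridyl member and a synchronicity of 0.92 at the transition state of the trifluoromethyl member.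

What of the carbon-oxygen distance? In rising order of the length of O7-C8 at the transition state: the oxazol-2-yl member, 2.09 Å; the 3,5-difluorophenyl member, 2.19 Å, and the 3-cyanophenyl member, 2.19 Å, and the 4-pyridyl member, 2.19 Å, and the 3-pyridyl member, 2.20 Å, and the trifluoromethyl member, 2.20 Å, about the same.

And the charge on the carbon that carries the varied group? In rising order of the charge on C2 at the transition state: the trifluoromethyl member, -0.23 e; the oxazol-2-yl member, -0.20 e; the 3-cyanophenyl member, -0.17 e, and the 3,5-difluorophenyl member, -0.16 e, and the 3-pyridyl member, -0.16 e, and the 4-pyridyl member, -0.16 e, about the same. At the methyl-bearing carbon the calculation places C8 with a charge of 0.00 e at the transition state of the oxazol-2-yl member, beside C8 with a charge of -0.02 e at the transition state of the trifluoromethyl member and C8 with a charge of -0.03 e at the transition state of the 4-pyridyl member.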